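Study note, one step to keep: `C1CC1[N+:3](=[CH2:9])[O-:6].CC(C)C[C:8]#[CH:4]>>CC(C)C[C:8]1=[CH:4][O:6][N:3](C2CC2)[CH2:9]1`.

The first thing the forecaster thought on seeing the structures was that C9 and C8 would be the softer, more polarizable ends of the two reactants. As drawn, from left to right, this step is a 1,3-dipolar cycloaddition of a nitrone to an alkyne. Partner A is `[CH2:9]=[N+:3]([O-:6])C1CC1`, which bears N3, O6 and C9, and partner B is `[CH:4]#[C:8]CC(C)C`, which bears C4 and C8. N3 bears the cyclopropyl group and is double-bonded to the methylene carbon C9, and O6 on N3 carries the negative charge. In partner B, C4 is the terminal alkyne carbon and C8 bears the isobutyl chain. Two bonds form, C9-C8 and O6-C4, and C9-N3 drops to a single bond. The product is a five-membered ring. Read around it: O6 to C4, C4 double to C8, C8 to C9, C9 to N3, N3 back to O6.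

The forecaster reasoned that the carbon-carbon contact would be the shorter of the two at the transition state. It expected the carbon-oxygen contact to be the longer one. The isobutyl chain on C8 should slow that end a little, so the difference between the two should stay moderate. The forecaster argued that C4 and C8 would have to bend considerably. Bending of that kind should cost energy, and neither partner should bring any particular electronic activation. The forecaster guessed its barrier in electronic energy from those two points. The forecaster judged that both contacts would still be long at the transition state and that the alkyne would be only partly bent. It reasoned that the product ring would not yet be formed there. The forecaster concluded that the transition state would be early.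

On to the calculation. Unless the sentence names something else, read every energy as electronic energy at ωB97M-V/def2-TZVP on geometries from B3LYP-D3(BJ)/def2-SVP in the gas phase and every barrier as measured from the separated molecules. The path has a single stage, and its saddle point has a single imaginary frequency of 417i cm-1.

The climb comes first, split into its parts. The 13.1 kcal/mol of electronic energy to distort partner A, the 10.7 kcal/mol of electronic energy to distort partner B and the electronic interaction energy of -12.6 kcal/mol between them add up to the barrier of 11.2 kcal/mol in electronic energy above the separated molecules at B3LYP-D3(BJ)/def2-SVP in the gas phase. Between the two partners, the electronic distortion energy of partner A at B3LYP-D3(BJ)/def2-SVP in the gas phase, 13.1 kcal/mol, is larger than that of partner B, 10.7 kcal/mol. For the frontier orbitals, the gap from the HOMO of partner B to the LUMO of partner A at B3LYP-D3(BJ)/def2-SVP, 6.5 eV, is smaller than the gap from the HOMO of partner A to the LUMO of partner B at B3LYP-D3(BJ)/def2-SVP, 7.2 eV.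

The barrier to hold on to is a barrier of 15.9 kcal/mol in electronic energy above the separated molecules at ωB97M-V/def2-TZVP//B3LYP-D3(BJ)/def2-SVP in the gas phase. The blind forecast of 15.5 kcal/mol for the barrier in electronic energy above the separated molecules at ωB97M-V/def2-TZVP//B3LYP-D3(BJ)/def2-SVP in the gas phase was 0.4 kcal/mol too low, which counts as a hit. The step as a whole comes with a reaction energy of -49.1 kcal/mol in electronic energy between the separate, relaxed molecules of the two sides at ωB97M-V/def2-TZVP//B3LYP-D3(BJ)/def2-SVP in the gas phase.

Next, the geometry of the saddle point. The optimised structure has C9-C8 at 2.14 Å at the transition state. The forecast of 2.20 Å for C9-C8 was 0.06 Å too long, which counts as a hit. The second forming bond stands at O6-C4 at 2.12 Å. The forecast of 2.40 Å for O6-C4 was 0.28 Å too long. In the product, the pair ends at C9-C8 at 1.51 Å at the product end of the path and O6-C4 at 1.36 Å.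

How far have the bonds come? The bond orders are of Wiberg's kind, in the IAO basis and the charges are IAO charges, at B3LYP-D3(BJ)/def2-SVP. The forming pair shows a bond order of 0.37 for C9-C8 at the transition state and a bond order of 0.32 for O6-C4. Among the bonds already present in the reactants, the saddle point has a bond order of 1.37 for C9-N3, a bond order of 2.47 for C8-C4 and a bond order of 1.23 for N3-O6. Measured along the way to the product, C9-C8 has covered 37% of the way to its product bond order, and O6-C4 has covered 29% of the way to its product bond order. The two forming bonds have made 33% of their change in bond order on average. The blind forecast that the transition state would be early holds: the transition state is early.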